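Step to keep in my head: `C1(C[C@H](OC(/C=C/c2ccc(cc2)O)=O)[C@@H]2[C@](C)(C[CH2:9][C@:2]2(C(C)C)[O:1][C:7](=[O:4])C)CC=1)C>>[O:1]=[C:7]([OH:4])C.c1(ccc(/C=C/C(=O)O[C@H]2CC(=CC[C@@]3([C@@H]2[C:2](=[CH:9]C3)C(C)C)C)C)cc1)O`.

The forecaster pictured a cyclic transition state, with O4 reaching across to take H9 from the ring carbon C9. This is a loss of acetic acid from an acetate.

Reading the drawing first. The reactant has a five-membered ring fused to a seven-membered ring. C2 carries the isopropyl group and the acetate oxygen O1, and its ring neighbour C9 carries H9. C7 is the acetate carbon, bonded to O1 and to the carbonyl oxygen O4. On the product side O4-H9 is a new bond, O1-C2 breaks and C9-H9 breaks. C2-C9 rises to a double bond, C7-O1 becomes double and C7-O4 falls to a single bond.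

The forecaster reasoned that cleavage of O1-C2 would run well ahead of the proton transfer. It pictured a tight ion pair at the transition state, with a carbocation-like C2 facing an acetate unit. The charge separation should be only partly offset by the hydrogen being picked up. The forecaster judged that the three carbon neighbours of the tertiary C2 would stabilise the developing positive charge. That should lower the barrier. The trisubstituted alkene should help modestly too. The five-membered ring was thought to constrain things only slightly. The forecaster assumed that the ring could bring the hydrogen on C9 and the acetate onto the same face. In the gas phase the charge separation would have no support. The forecaster also reasoned that the cyclic transition state would lose little entropy. It argued that the loosening of the breaking bond would bring the free-energy barrier a little below the enthalpy one. Carbocation character should stretch O1-C2 greatly. The forecaster expected C9-H9 to be only moderately lengthened.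

Now the calculation. OrbMol v2 (a neural network potential) yielded both energies and geometries. The potential mimics ωB97M-V/def2-TZVPD. Each electronic energy includes a correction from a small network taught on like steps at the potential's target DFT level. Counting starts at the path's first minimum, with gas-phase free energy (298 K, 1 atm, low modes treated after Grimme).

How high is the step? The computation shows a 32.4 kcal/mol barrier. The blind guess of 38.0 kcal/mol for the barrier turned out 5.6 kcal/mol too high. The path was followed from a single initial conformer.

For the two sides of the step, there is a reaction energy of 4.3 kcal/mol, between the minima at either end, with the products together as one complex.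

On to the bonds. The Wiberg bond orders stem from GFN2-xTB. The acetate unit at the saddle point carries a bond order of 1.40 for C7-O4 in the transition state and a bond order of 1.52 for C7-O1. In the ring, the computed structure shows a bond order of 1.34 for C2-C9.

The new bond to hydrogen comes now: the optimised structures have O4-H9 measuring 1.41 Å at the transition state, against O4-H9 at 0.98 Å at the product end of the path. The saddle point also carries a bond order of 0.29 for O4-H9 at the saddle.

The carbon-oxygen bond at the isopropyl-bearing carbon is the next question: the calculation finds O1-C2 measuring 1.47 Å at the start of the path, and then a bond order of 0.18 for O1-C2 at the saddle point with an O1-C2 separation of 2.21 Å at the saddle. The guess of 2.30 Å for O1-C2 proved 0.09 Å too long.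

Then the bond that gives up the hydrogen: the computed structures have a C9-H9 separation of 1.08 Å at the reactant end, and then a bond order of 0.52 for C9-H9 in the transition state with C9-H9 at 1.27 Å in the transition structure. The guess of 1.27 Å for C9-H9 came out right to the printed digit. Thermal terms were taken from the potential without the correction.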